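Here are the two reactants, `C[C:7](C)=[CH:3]N` and `C[C:2](N)=[O:8]`, and the one product, `C[C@@:2]1(N)[O:8][C:7](C)(C)[C@@H:3]1N`. The forecaster thought at once of two double bonds joining into a small ring. You can read the bookkeeping off the drawings yourself. C2-C3 forms and O8-C7 forms. C7-C3 drops to a single bond, and C2-O8 drops to a single bond. The product ring has four members, one of them oxygen.

How would the saddle point look to someone who has only these drawings? The forecaster mistook C3 for the first reactant's nucleophilic carbon, which in this enamine is C7, and reasoned that C2 would be the electrophilic partner. On that mistaken view of C3, it reasoned that C7 would become electrophilic only once the first reactant had given up its electron pair. From this the forecaster expected unequal distances at the transition state, with C2-C3 the shorter and O8-C7 the longer of the two.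

What about the height of the barrier? The forecaster argued that the amino group on C2 should blunt the electrophilic character of that carbon. It also thought that a polar transition state would get no help from any surroundings, so the barrier should be high. And where would the saddle point lie between the two sides? The forecaster judged that the product would not be strongly favoured in energy and might even lie above the reactants. It concluded that the transition state should be late and should look much like the product.

The RGD1 data set gives the saddle point and the energies: electronic energies at B3LYP-D3/TZVP in the gas phase, each side as the set optimised it, each molecule on its own. Ours, on the set's geometries, are the bond orders (Wiberg, IAO basis) and the IAO charges, at B3LYP-D3(BJ)/def2-SVP. The set assigned the saddle point to this reaction with a trained classifier, and it reports no path followed from it at a DFT level.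

Take the carbon-carbon contact to begin with. The optimised saddle point, whose reacting atoms form a ring of four atoms, has a C2-C3 distance of 1.98 Å at the transition state. The forecast of 2.05 Å for C2-C3 is 0.07 Å longer than the calculated value and counts as a hit. What of the contact to oxygen? Here the same structure shows an O8-C7 distance of 2.05 Å. On that distance, the forecast of 2.30 Å for O8-C7 is 0.25 Å longer than the calculated value.

Lengths are one measure, and bond orders are another. In the calculation you find a C2-C3 bond order of 0.45 and an O8-C7 bond order of 0.27. The two former double bonds appear with a C7-C3 bond order of 1.18 and a C2-O8 bond order of 1.17. How far has each new bond come, counted as a share of its whole change? For the pair of carbons, C2-C3 has made 49% of its change in bond order, and O8-C7 has made 29% of its change in bond order. On average the two forming bonds stand at 39% of their change in bond order. That brings you to the position of the saddle point: the blind forecast that the transition state would be late does not hold: this is an early transition state.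

Now the energies. Comparing the product with the reactants, the computed structures yield a reaction energy that comes to 14.8 kcal/mol. For the way back, you have a reverse barrier of 45.0 kcal/mol above the product. How high is the forward climb? The calculation gives a barrier above the separate reactants that comes to 59.8 kcal/mol. Set against it, the blind forecast of 37.0 kcal/mol for the barrier lies 22.8 kcal/mol under the calculated value.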